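The question: for the step `c1(Cl)cc([C@H:3]([C@H:1]2C(=O)C(C)=C3C[C@@H](CC[C@@H]([C@H]23)C)C(C(=O)OC)=C)[O:8][C:9](=[O:4])C)cc(c1)Cl>>C1C2=C(C)C(=O)/[C:1]([C@H]2[C@H](CC[C@H]1C(C(OC)=O)=C)C)=[CH:3]\c1cc(cc(c1)Cl)Cl.[OH:4][C:9](C)=[O:8]`, how high does the barrier lie, and how long are the C1-H1 and O4-H1 bonds at the transition state?

The forecaster pictured a single cyclic arrangement, with the carbonyl oxygen O4 of the acetate reaching back to H1 on C1. In kind, the step is a loss of acetic acid from an acetate. The forecaster looked for features that should ease the step. The forecaster reasoned that a hydrogen alpha to the ring ketone should be markedly acidic and that carbanion character at C1 should be stabilized. The forecaster argued that the benzylic position of C3 should help the carbon-oxygen bond stretch, but the two meta chlorine atoms should give less support to positive charge at C3. The new double bond should be conjugated with both the enone and the aryl ring, and the forecaster thought the transition state would partly feel that stabilization. The forecaster judged that the five-membered ring should impose no serious penalty. The forecaster assumed a small loss of entropy in the cyclic arrangement and mistakenly concluded that the free-energy barrier should sit near or slightly below the enthalpic one, though such a loss puts it slightly above. In the gas phase nothing should stabilize charge separation. The forecaster inferred a single figure for the barrier from these points. The forecaster reasoned that the acidic hydrogen should shift the balance toward a more advanced proton transfer, so H1 should sit slightly nearer O4 than C1 in relative stretch. From that balance the forecaster inferred one length for C1-H1 and one for O4-H1.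

Now to the calculation. A neural network potential named OrbMol v2 supplied energies and geometries. The potential was built to copy ωB97M-V/def2-TZVPD. Electronic energies were corrected by a small network taught on related steps at the potential's target DFT level. Counting starts at the minimum on the reactant side, in gas-phase free energy (low modes after Grimme, at 298 K and 1 atm).

For the step as drawn the calculation shows a barrier that comes to 38.3 kcal/mol. The blind forecast of 37.0 kcal/mol for the barrier turned out 1.3 kcal/mol too low. The products come with an energy change of -2.9 kcal/mol, between the path's two minima, where the products stay together as one complex. The barrier rests on one initial conformer.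

Next, the geometry. The breaking carbon-oxygen bond has C3-O8 measuring 1.46 Å at the start of the path and C3-O8 at 1.86 Å at the transition state. GFN2-xTB yielded the bond orders, of Wiberg's kind. That same bond stands at a C3-O8 bond order of 0.42 in the transition state. Within the acetate, the saddle point carries a C9-O4 bond order of 1.41 and an O8-C9 bond order of 1.46. The carbon-carbon link between C1 and C3 has a C1-C3 bond order of 1.23.

The hydrogen remains. The bond it leaves has a C1-H1 length of 1.09 Å at the reactant end and C1-H1 at 1.41 Å at the saddle point, with a C1-H1 bond order of 0.36. The forecast of 1.33 Å for C1-H1 was 0.08 Å too short. The forming bond to oxygen shows O4-H1 measuring 0.99 Å in the path's last minimum, and the saddle point has an O4-H1 bond order of 0.44 in the transition structure for it. The optimised structure there has O4-H1 measuring 1.22 Å in the transition structure. The guess of 1.28 Å for O4-H1 was 0.06 Å too long. The drawing leaves out a hydrogen bond from the former H1 to a carbonyl oxygen, present at the end. Thermal terms were taken from the uncorrected potential.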